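`CC(C)/[CH:9]=[S+:1]/[O-:5].C/[CH:8]=[CH:7]\OC(F)(F)F>>CC(C)[C@@H:9]1[S:1][O:5][C@H:8](C)[C@@H:7]1OC(F)(F)F`

`CC(C)/[CH:9]=[S+:1]/[O-:5].C/[CH:8]=[CH:7]\C(F)(F)F>>CC(C)[C@H:9]1[S:1][O:5][C@@H:8](C)[C@H:7]1C(F)(F)F`

Each of the two reactions drawn here, read from left to right, is a 1,3-dipolar cycloaddition of a sulfine (a thiocarbonyl oxide) to an alkene.

The one change between the two drawings is the group on C7 of the alkene. In the trifluoromethoxy member, C7 carries a trifluoromethoxy group, attached through its oxygen; in the trifluoromethyl member, it carries a trifluoromethyl group, attached through its carbon. Note for later: C7 is itself a reacting atom, so the changed group sits directly on an atom that gains a bond. The rest of the alkene is the same in both: C7 is double-bonded to C8, and C8 holds a methyl group and a hydrogen. The sulfine is the same molecule in both: C9 holds an isopropyl group and a hydrogen and is double-bonded to the positively charged S1, which carries the negatively charged O5. Two bonds form: C9-C7 is a new bond at the carbon end of the sulfine, and O5-C8 is a new bond at its oxygen end. C9-S1 drops to a single bond, and C7-C8 drops to a single bond. Each product is a neutral five-membered ring of S1, O5, C8, C7 and C9, with isopropyl on C9, methyl on C8 and the changed group on C7.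

Two barriers that lie 1.0 kcal/mol or less apart count as too close to call; no structure is optimised anew for the other kind of energy: geometries and harmonic frequencies are those of B3LYP-D3(BJ)/def2-SVP; the zero of both barriers is the separated molecules; every barrier below is computed at B3LYP-D3(BJ)/def2-SVP in the gas phase; 298.15 K and 1 atm, ideal gas, are the conditions of the free energies; the free energy, unlike the electronic energy, counts that two separate molecules give up free motion to reach one saddle point.

In electronic energy one finds a barrier of 8.5 kcal/mol for the trifluoromethoxy member and of 4.7 kcal/mol for the trifluoromethyl member: the trifluoromethyl member has the lower barrier, by 3.8 kcal/mol.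

In free energy the calculation gives 23.4 kcal/mol for the trifluoromethoxy member and 20.7 kcal/mol for the trifluoromethyl member; the gap is 2.7 kcal/mol, and the lower barrier is the trifluoromethyl member's.

The barriers move by +14.9 kcal/mol for the trifluoromethoxy member and by +16.0 kcal/mol for the trifluoromethyl member between electronic energy and free energy; the trifluoromethyl member's barrier less the trifluoromethoxy member's makes a gap of -3.8 kcal/mol before the change and of -2.7 kcal/mol after, a move of 1.1 kcal/mol.

Across 436 counted pairs of 356 reactions in this class, the median size of a barrier's move is 14.8 kcal/mol, that of a gap's move 0.4 kcal/mol; 0.8 kcal/mol or less is the move of eight gaps in ten; of the 297 pairs whose gap is called in electronic energy, the order in free energy is the same in 245, the reverse in none and too close to call in 52; the count takes in this pair too.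

Where a further pair of the class comes in, the gap in free energy is usually found within 0.8 kcal/mol of the gap in electronic energy; a barrier by itself moves by 14.8 kcal/mol in the median, at least twice as far as a gap (0.4 kcal/mol); how true the harmonic treatment is lies outside these numbers.

Here the gap moves by 1.1 kcal/mol, which is beyond the allowance of 0.8 kcal/mol; the order of the two holds, with the trifluoromethyl member the lower in electronic energy as in free energy.

How often such an estimate holds was counted on some computed cases of the class; for further cases it may hold less often.

Oxidised sulfur needs a larger basis than def2-SVP. Outside that comparison, on the same geometries, the more reliable ωB97M-V/def2-TZVP gives electronic barriers of 20.1 kcal/mol for the trifluoromethoxy member and 17.7 kcal/mol for the trifluoromethyl member.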